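Student: Which bonds change when this alcohol meets this carbonyl compound, and how high is the climb?

Tutor: Good question, and the way in is to read the structures. Start at the reactant end of the path, with the alcohol `OCC(F)F` and its partner `COCCC=O`, each as drawn. The whole change, with labels on the reacting atoms, is `FC(F)[CH2:9][OH:6].COCC[CH:2]=[O:3]>>FC(F)[CH:9]=[O:6].COCC[CH2:2][OH:3]`. As drawn, from left to right, this step is an uncatalysed transfer of two hydrogens from an alcohol to a carbonyl group.

Now read the labels. In the alcohol, C9 carries H9 and O6, and O6 carries H6. The carbon next to C9 bears two fluorines. In the partner, C2 and O3 make up the carbonyl group, and from C2 a two-carbon chain runs to a methoxy group. On the product side, the former H9 sits on C2 and the former H6 sits on O3. So two bonds form, H9-C2 and H6-O3, and two bonds break, H9-C9 and O6-H6. C9-O6 rises to a double bond, and C2-O3 drops to a single bond. H9 thus travels between two carbons, and H6 travels between two oxygens.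

We need a convention for the numbers: the setting, unless another is named: electronic energy, B3LYP-D3(BJ)/def2-SVP, the gas phase, with a barrier measured from the complex of the two partners. Alongside that, the bond orders are of Wiberg's kind, in the IAO basis and the charges are IAO charges. The path has a single stage.

Let me walk you along it. Watch H9 between C9 and C2, and H6 between O6 and O3: 23% of the way along the stretch of the path in which the bonds change, the electronic energy at B3LYP-D3(BJ)/def2-SVP in the gas phase lies 19.0 kcal/mol above the complex of the two partners; H9-C2 measures 1.67 Å (bond order 0.11), H6-O3 measures 1.48 Å (0.16), H9-C9 measures 1.12 Å (0.81), O6-H6 measures 0.99 Å (0.71).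

Where does the transition state lie? The transition state lies at 46% of the stretch of the path in which the bonds change.

How high is it? In the calculation, the climb comes out as a barrier of 32.6 kcal/mol at B3LYP-D3(BJ)/def2-SVP in the gas phase, in electronic energy, above the complex of the two partners. Beside that figure stands a barrier of 38.8 kcal/mol at ωB97M-V/def2-TZVP//B3LYP-D3(BJ)/def2-SVP in the gas phase, in electronic energy, above the complex of the two partners.

How far have the four bonds come there? Early or late is judged here by the bond orders: on average the four forming and breaking bonds have come 51% of their way at the transition state (early under 40%, late over 60%), which makes it central; the place on the way, in per cent of the stretch, is a second measure.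

Do H6-O3 and H9-C2 change together or one after the other? Along the path H6-O3 and H9-C2 change together. In figures, H6-O3 is half changed at 45% of the stretch of the path in which the bonds change, and H9-C2 is half changed at 47% of that stretch.

Where do H9-C9 and O6-H6 stand on that same scale? H9-C9 is half changed at 46% of that stretch, and O6-H6 is half changed at 45% of that stretch.

Now turn to the pair H9-C9 and O6-H6: 100% of the way along the stretch of the path in which the bonds change, the electronic energy at B3LYP-D3(BJ)/def2-SVP in the gas phase lies 16.1 kcal/mol above the complex of the two partners; H9-C2 measures 1.11 Å (bond order 0.88), H6-O3 measures 0.97 Å (0.79), H9-C9 measures 1.91 Å (0.06), O6-H6 measures 1.73 Å (0.08). From the point at 100% of that stretch the energy has 8.3 kcal/mol yet to fall to the minimum at the product end of the path. The computed step has a reaction energy of 7.8 kcal/mol at B3LYP-D3(BJ)/def2-SVP in the gas phase, in electronic energy, between the minima at the two ends of the path.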